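`C[Si](C)(C)[N:5]=[N+:8]=[N-:7].C1CC1[CH:3]=[CH2:4]>>C[Si](C)(C)[N:5]1[N:8]=[N:7][CH2:4][C@H:3]1C1CC1`

`FC(F)(F)c1ccc([N:5]=[N+:8]=[N-:7])cc1.C1CC1[CH:3]=[CH2:4]>>FC(F)(F)c1ccc([N:5]2[N:8]=[N:7][CH2:4][C@@H:3]2C2CC2)cc1`

Read from left to right, both reactions drawn here are of one class: each is a 1,3-dipolar cycloaddition of an azide to an alkene.

One thing changes between the two drawings: the group on N5. In the trimethylsilyl member, N5 is bonded to a silicon atom that carries three methyl groups. In the 4-(trifluoromethyl)phenyl member, N5 is bonded to a carbon of a benzene ring, and the trifluoromethyl group stands on the ring carbon opposite that one. Either way the changed group sits directly on a reacting atom. N5 takes on a new bond in the reaction.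

The rest of the azide is a straight chain of three nitrogens. N5 carries the group, N8 in the middle carries the formal positive charge, and N7 at the end carries the formal negative charge. The partner is the same alkene in both members: C3 bears a cyclopropyl ring, and C4 is the methylene end of the double bond.

Two bonds form, N5-C3 and N7-C4, and no bond breaks outright. C3-C4 drops to a single bond, and so does N5-N8. Each product is a neutral five-membered ring of N5, N8, N7, C4 and C3, a triazoline with a double bond between N8 and N7. The changed group stays on N5, the cyclopropyl ring stays intact on C3, and C4 is now a ring methylene.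

The numbers compared are electronic energies in the gas phase; the zero of both barriers is the separated molecules; no lower barrier is named where the two lie within 1.0 kcal/mol; the energies at both levels rest on the geometries optimised at B3LYP-D3(BJ)/def2-SVP.

The barriers at B3LYP-D3(BJ)/def2-SVP are 15.6 kcal/mol for the trimethylsilyl member and 10.5 kcal/mol for the 4-(trifluoromethyl)phenyl member; the gap is 5.1 kcal/mol, and the lower barrier is the 4-(trifluoromethyl)phenyl member's.

At ωB97M-V/def2-TZVP the barrier is 21.7 kcal/mol for the trimethylsilyl member and 16.9 kcal/mol for the 4-(trifluoromethyl)phenyl member: the two lie 4.8 kcal/mol apart, and the 4-(trifluoromethyl)phenyl member has the lower barrier.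

The trimethylsilyl member's barrier moves by +6.1 kcal/mol from B3LYP-D3(BJ)/def2-SVP to ωB97M-V/def2-TZVP, the 4-(trifluoromethyl)phenyl member's by +6.4 kcal/mol; the 4-(trifluoromethyl)phenyl member's barrier less the trimethylsilyl member's makes a gap of -5.1 kcal/mol before the change and of -4.8 kcal/mol after, a move of 0.3 kcal/mol.

Among 490 counted pairs that 505 reactions of the class form, by size, the median move is 6.2 kcal/mol for a barrier and 0.4 kcal/mol for a gap, and eight gaps of ten move by 0.8 kcal/mol or less; among the 278 pairs with a called gap at B3LYP-D3(BJ)/def2-SVP the order is the same at ωB97M-V/def2-TZVP for 240, the other way round for none and too close to call for 38; the count holds this pair too.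

For a further pair of this class, the gap at B3LYP-D3(BJ)/def2-SVP stands for the gap at ωB97M-V/def2-TZVP, give or take 0.8 kcal/mol in eight cases of ten; the barriers themselves move at least twice as far: 6.2 kcal/mol in the median against 0.4 kcal/mol; these numbers are on the change of level alone, not on how true either level is.

Here the gap moves by 0.3 kcal/mol and so lies within the 0.8 kcal/mol that eight of ten keep; the pair's order holds: the 4-(trifluoromethyl)phenyl member has the lower barrier at B3LYP-D3(BJ)/def2-SVP and at ωB97M-V/def2-TZVP.

How often such an estimate holds was counted on some computed cases of the class; for further cases it may hold less often.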